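`O=C(c1cc(C(=O)C(F)(F)F)c[n:4]c1)C(F)(F)F.C[C:7](=[O:5])[O:3][OH:1]`

Look first at what the drawing gives you. On the left stands a pyridine whose ring nitrogen, N4, bears no substituent; both ring carbons next to N4 carry hydrogen, and the next carbon on each side carries a ketone carbonyl with a trifluoromethyl group on it. The other partner is a peracid: C7 carries a methyl group, O5 by a double bond and O3 by a single bond, O3 is joined to O1, and O1 holds H1. Here is the step as drawn: `O=C(c1cc(C(=O)C(F)(F)F)c[n:4]c1)C(F)(F)F.C[C:7](=[O:5])[O:3][OH:1]>>O=C(c1cc(C(=O)C(F)(F)F)c[n+:4]([O-:1])c1)C(F)(F)F.C[C:7]([OH:5])=[O:3]`

The step drawn here, read from left to right, is an oxidation of a pyridine at nitrogen to its N-oxide by a peracid.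

Now read the two sides against each other. Two bonds form, N4-O1 and H1-O5, and two break, O1-H1 and O1-O3. O1 ends up on N4, and H1 ends up on O5. In the acid on the right, O3-C7 rises to a double bond and C7-O5 drops to a single bond. N4 now has a positive formal charge and O1 a negative one. Four bonds, then, and one path to walk from the left side to the right.

For the numbers, the level is B3LYP-D3(BJ)/def2-SVP in the gas phase, the energies are given in electronic energy and a barrier is counted from the complex of the two partners, unless something else is named. Bond orders are Wiberg bond orders in the IAO basis.

Take N4 and O1 as the atoms to watch. In the calculation, the point at 23% of the stretch of the path in which the bonds change has an electronic energy at B3LYP-D3(BJ)/def2-SVP in the gas phase of 22.8 kcal/mol above the complex of the two partners, with 2.01 Å for N4-O1 (bond order 0.21), 1.63 Å for H1-O5 (0.14), 1.00 Å for O1-H1 (0.71), 1.65 Å for O1-O3 (0.74).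

Where does the transition state lie? 54% of the stretch of the path in which the bonds change lies before the transition state. And what do the changing bonds look like at that spot? The point at 54% of the stretch of the path in which the bonds change has an electronic energy at B3LYP-D3(BJ)/def2-SVP in the gas phase of 29.4 kcal/mol above the complex of the two partners, with 1.76 Å for N4-O1 (bond order 0.53), 1.50 Å for H1-O5 (0.22), 1.04 Å for O1-H1 (0.65), 1.93 Å for O1-O3 (0.42). Which has come further there, O1-O3 or N4-O1? At the transition state, O1-O3 is further along than N4-O1. And how do O1-H1 and O1-O3 compare? At the transition state, O1-H1 is less advanced than O1-O3.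

How high is the climb? The calculation gives this step a 29.4 kcal/mol barrier above the complex of the two partners, in electronic energy at B3LYP-D3(BJ)/def2-SVP in the gas phase. Beside it, a second level of theory gives a 35.2 kcal/mol barrier above the complex of the two partners, in electronic energy at ωB97M-V/def2-TZVP//B3LYP-D3(BJ)/def2-SVP in the gas phase.

How far have the bond changes come at the top, taken over all of them? Judged by how far the bond changes have come at the transition state, 35% on average (under 40% early, over 60% late), the transition state is early; the per cent of the stretch says where it lies on the way, which is another measure.

Do the bonds change together or one after the other? Along the path O1-H1 lags behind O1-O3, and along the path N4-O1 changes before O1-H1. Likewise, along the path O1-O3 changes before H1-O5. The path runs in one stage.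

Now turn to O1-O3 and to the two bonds of H1, O1-H1 and H1-O5. Next on the path, the point at 73% of the stretch of the path in which the bonds change has an electronic energy at B3LYP-D3(BJ)/def2-SVP in the gas phase of 25.7 kcal/mol above the complex of the two partners, with 1.60 Å for N4-O1 (bond order 0.78), 1.40 Å for H1-O5 (0.32), 1.11 Å for O1-H1 (0.55), 2.08 Å for O1-O3 (0.20). The point at 73% of that stretch is not the path's end: its energy stands 54.0 kcal/mol above the minimum at the product end of the path. The calculation gives a reaction energy that comes to -28.3 kcal/mol between the minima at the two ends of the path, in electronic energy at B3LYP-D3(BJ)/def2-SVP in the gas phase.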